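`c1ccc([CH:1]=[N+:7]=[N-:8])cc1.C1CC[C:2](=[S:6])CC1`

A phenyl ring and one hydrogen sit on C1 of `[N-:8]=[N+:7]=[CH:1]c1ccccc1`, and N7 stands next to C1, with N8 at the end of the chain. In `[S:6]=[C:2]1CCCCC1`, C2 lies in a six-membered carbocycle, flanked by two methylene groups, and it carries S6. The step as drawn reads `c1ccc([CH:1]=[N+:7]=[N-:8])cc1.C1CC[C:2](=[S:6])CC1>>c1ccc([C@@H:1]2[N:7]=[N:8][C:2]3(CCCCC3)[S:6]2)cc1`.

The step drawn here, read from left to right, is a 1,3-dipolar cycloaddition of a diazo compound to a thiocarbonyl group.

Which atoms of the two molecules meet? Two bonds form. C1 of the diazo compound joins S6 of the thiocarbonyl group, and C1-S6 is the new bond at that end. N8, at the far end of the chain, joins C2, and N8-C2 is the new bond there.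

What becomes of the double bonds at these atoms? C1-N7 drops to a single bond. S6-C2 drops to a single bond as well. The formal positive charge on N7 and the formal negative charge on N8 are gone in the drawn product.

What is new in `c1ccc([C@@H:1]2[N:7]=[N:8][C:2]3(CCCCC3)[S:6]2)cc1`? A ring closes through C1, N7, N8, C2 and S6. C1 now bears the phenyl ring, the hydrogen, N7 and S6, and it is drawn as a stereocentre of one configuration. C2 now bears S6, N8 and its two methylene neighbours, and it is the atom shared by the new ring and the six-membered carbocycle.

Both barriers count from the separated molecules, at B3LYP-D3(BJ)/def2-SVP in the gas phase, with geometries and harmonic frequencies of that level; in this class two molecules meet at the saddle point.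

A barrier with zero-point energy is the electronic barrier plus the change in the energy that vibrations retain at absolute zero.

This step's barrier is 2.1 kcal/mol in electronic energy and 3.1 kcal/mol with zero-point energy: a correction of +1.0 kcal/mol.

Among 44 steps of this class the correction runs from +1.0 kcal/mol to +1.8 kcal/mol in four cases of five, with +1.4 kcal/mol as its median; the step told here lies at the lower end of that range.

On a further step of the class add 1.4 kcal/mol to the electronic barrier and keep a margin of 0.4 kcal/mol: that held in at least four of five counted steps.

This step's own sum, 3.5 kcal/mol, misses the computed 3.1 kcal/mol by 0.4 kcal/mol: inside the margin.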